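Which bonds form and which break? I write out the first reaction as drawn: `C[C:10](=O)[OH:3].O[N:8]=[CH2:11]>>C[C:10](=O)[CH2:11][N:8](O)[OH:3]`. On the left stands acetic acid, with a methyl group on the carboxyl carbon C10, a carbonyl oxygen, and the hydroxyl oxygen O3. Beside it stands the oxime of formaldehyde: N8 carries a hydroxyl group and is double-bonded to the methylene end C11. On the right I find a ketone. Its carbonyl carbon is still C10, now joined to C11, and C11 is joined to N8. N8 holds two hydroxyl groups, its old one and O3.

I list the changes. C10-C11 forms. O3-N8 forms. C10-O3 breaks. C11-N8 drops to a single bond. I read it like this: C10-O3 breaks and its two atoms add across the double bond between C11 and N8. C10 lands on C11, and O3 lands on N8. The hydrogen on O3 stays on O3, the methylene end keeps its hydrogens, and the methyl group sits untouched. None of the four bonds on my list touches a hydrogen. At the transition state the reacting atoms form a ring of four atoms: C10, C11, N8, O3. Each side of that ring is a bond from my list.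

Now the same reading for the second reaction: `N[CH:2]=[O:9].CNC[CH3:6]>>CNC[CH2:6][CH:2](N)[OH:9]`. On the left stands formamide: C2 carries an amino group, a hydrogen of its own, and a double bond to O9. Beside it stands ethylmethylamine. C6 is the methyl end of its ethyl group, and H6 is one of the hydrogens on C6. On the right, C2 bears the amino group, its hydrogen, the hydroxyl oxygen O9 and a link to C6.

The list again. C2-C6 forms. O9-H6 forms. C6-H6 breaks. C2-O9 drops to a single bond. Here C6-H6 breaks and its two atoms add across the double bond between C2 and O9. C6 lands on C2, and H6 lands on O9. What was a methyl end is now a methylene group inside a chain of three carbons. The carbonyl group is gone, and an alcohol stands in its place, on a carbon that also holds the amino group. The amine's nitrogen keeps its methyl group and its hydrogen. At the transition state the reacting atoms again form a ring of four atoms: C2, C6, H6, O9.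

Where do the hydrogens sit? In the drawings of the first reaction they sit on the methyl group, on both hydroxyl groups and on the methylene end. In the drawings of the second reaction they sit on the amino group and the carbonyl carbon of the formamide, and on the two methyl groups, the methylene group and the nitrogen of the amine.

Now I compare the drawings. Each reaction breaks one single bond and adds its two ends across a double bond. Each makes a new carbon-carbon bond. The double bond that gives way is carbon-nitrogen in the first reaction and carbon-oxygen in the second. The single bond that breaks is carbon-oxygen in the first reaction and carbon-hydrogen in the second. The first reaction ends with a carbonyl group and a nitrogen holding two hydroxyl groups. The second ends with no carbonyl group at all.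

I lay the acid and the oxime beside the formamide and the amine, and I note that in the second reaction a hydrogen is among the atoms whose bonds form or break, in the first reaction none is; both start from two molecules and end as one; the two are paired because their electronic barriers lie within 5.0 kcal/mol, their heavy atoms within three, they share no molecule and are not of one class. Each drawing gives me four bonds that change: two formed, one broken, one reduced in order. I keep that list in front of me.

All barriers here stand at ωB97M-V/def2-TZVP on geometries from B3LYP-D3(BJ)/def2-SVP in the gas phase; each barrier is counted from the separated molecules. Zero-point and thermal terms come from a frequency calculation at B3LYP-D3(BJ)/def2-SVP, at 298.15 K. For the first reaction, in kcal/mol: 80.4 in electronic energy, 81.0 with zero-point energy, 80.0 as an enthalpy, 93.7 as a free energy (harmonic, 1 atm), 91.7 as a free energy (low modes after Grimme, 1 M). The second reaction's barrier in kcal/mol: electronic energy 76.9; with zero-point energy 75.5; enthalpy 74.8; free energy (harmonic, 1 atm) 87.0; free energy (low modes after Grimme, 1 M) 85.5. Moving the standard state from 1 atm to 1 M lowers both free-energy barriers by 1.9 kcal/mol at 298.15 K (RT ln 24.46): in each reaction two molecules become one saddle point. What is left of the last step once the standard state is set aside, -0.1 in the first reaction and +0.4 kcal/mol in the second, is the low modes' treatment after Grimme. The first reaction's barrier is the higher in both: by 3.5 kcal/mol in electronic energy and by 6.2 kcal/mol in free energy (low modes after Grimme, 1 M), a gap wider by 2.7 kcal/mol. Zero-point energy changes the first reaction's barrier less the second's by +2.0, the step to enthalpy by -0.3, the step to free energy by +1.5 and the last step by -0.5 kcal/mol; a plus raises the first reaction's barrier against the second's. The largest of the four parts is that of zero-point energy; in 57 of every 100 pairs of this kind (a hydrogen at the changing bonds in one reaction alone; both from two molecules to one) chosen as this one is, computed alike, in which one step leads at all, the same step leads. Zero-point energy shifts the second reaction's barrier by -1.4 and the first reaction's by +0.6 kcal/mol; the lower of the two steps is the second reaction's.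

Back in the drawing of the amine, C6-H6 sits on the methyl end of the ethyl group. The drawings show seven bonds to hydrogen at the start of the first reaction and twelve at the start of the second. The first reaction has seven modes above 2,500 cm-1 in the two separate molecules and seven at the saddle point; the second has twelve and eleven; in both the first count equals the number of bonds to hydrogen atoms; C6-H6, the one bond to hydrogen that breaks in the second reaction, stands beside one such mode that is missing at its saddle point; the first reaction has no bond to hydrogen that breaks and keeps every such mode. The modes above 2,500 cm-1 move the first reaction's barrier by -0.1 and the second's by -4.6 kcal/mol: the second reaction's part is the lower; all other modes together move the first's by +0.7 and the second's by +3.2 kcal/mol. In this pair, as in 67 of 100 of its kind, the lower zero-point step is that of the reaction with a hydrogen among the atoms whose bonds form or break; here every pair of the kind is counted, whichever step leads, and only the two zero-point steps are compared. In the second reaction one stretch of a bond to hydrogen, a mode above 2,500 cm-1, is there in the two separate molecules and not at the saddle point: that of the bond that breaks; its zero-point energy comes off the barrier; of the gap of 4.5 kcal/mol that the modes above 2,500 cm-1 put between the two zero-point steps, all other modes together close 2.5 kcal/mol again.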